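This discussion concerns a single step, and the forecaster came to it with a limited view. It saw the structures `C/[C:3](=[CH:9]/[C:6](=[O:2])C(F)(F)F)[O:8][C:4](=O)C(C)(C)C` and `C[C:3](=[O:8])/[CH:9]=[C:6](\[O:2][C:4](=O)C(C)(C)C)C(F)(F)F`, the bonds that change, the level and the medium, and it saw no number of the calculation. What the drawings show is a migration of the carbonyl carbon C4, which bears the tert-butyl group. In the reactant C4 is bonded to O8, and O8 is attached to C3, a carbon that also bears a methyl group and is doubly bonded to C9. C9 is joined to C6, which bears the trifluoromethyl group and the carbonyl oxygen O2. In the product C4 is bonded to O2 instead. The new bond O2-C4 forms and O8-C4 breaks. C3-O8 rises to a double bond and C6-C9 rises to a double bond, while O2-C6 drops to a single bond and C9-C3 drops to a single bond. The drawings show nothing of the energy or the geometry of the passage between the two structures.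

The forecaster pictured C4 as a roughly tetrahedral carbon bound to both oxygens at the saddle point. The forecaster reasoned that the trifluoromethyl group on C6 would pull electron density from O2. It expected O2 to be a weak nucleophile and its attack on C4 to be sluggish. The forecaster assumed that an acyl shift through a tetrahedral carbon with neither catalyst nor proton relay would carry the typical cost of such a shift. The forecaster reasoned that turning the ketone at C6 into an enol ester should bring some relief. It expected the product to lie slightly below the reactant. The forecaster expected the forming O2-C4 bond to be slightly longer than the breaking O8-C4 bond at the saddle point. The forecaster concluded that the transition state would be central.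

The energies come first. Barriers are counted from the minimum at the reactant end of the path; unless something else is named they are given in electronic energy, in the gas phase, at ωB97M-V/def2-TZVP//B3LYP-D3(BJ)/def2-SVP. For the step as a whole the calculation yields a reaction energy of -0.5 kcal/mol in electronic energy between the minima at the two ends of the path at ωB97M-V/def2-TZVP//B3LYP-D3(BJ)/def2-SVP in the gas phase. The climb to the saddle point comes out as a barrier of 14.5 kcal/mol in electronic energy above the minimum at the reactant end of the path at ωB97M-V/def2-TZVP//B3LYP-D3(BJ)/def2-SVP in the gas phase. The blind forecast of 30.0 kcal/mol for the barrier in electronic energy above the minimum at the reactant end of the path at ωB97M-V/def2-TZVP//B3LYP-D3(BJ)/def2-SVP in the gas phase came out 15.5 kcal/mol too high.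

The geometry of the saddle point is the next question, beginning with the bond that is lost. The path starts from O8-C4 at 1.40 Å at the reactant end of the path, and the optimised structure has O8-C4 at 1.82 Å at the transition state. The forecast of 1.82 Å for O8-C4 came out exactly right, which counts as a hit. For the new bond, the path ends with O2-C4 at 1.40 Å at the product end of the path, and the saddle point has O2-C4 at 1.82 Å at the transition state. The forecast of 1.93 Å for O2-C4 came out 0.11 Å too long, which counts as a hit. O2-C4 at the transition state, 1.82 Å, and O8-C4, 1.82 Å, are about the same.

Turning from lengths to bonding, charges are IAO charges and bond orders are Wiberg bond orders in the IAO basis, at B3LYP-D3(BJ)/def2-SVP. The two bonds at C4 show an O2-C4 bond order of 0.41 at the transition state and an O8-C4 bond order of 0.41. The chain of C3, C9 and C6 carries a C6-C9 bond order of 1.40 and a C9-C3 bond order of 1.29. Its two links to the oxygens show a C3-O8 bond order of 1.46 and an O2-C6 bond order of 1.42. The path begins with O8 with a charge of -0.32 e at the reactant end of the path and comes to O8 with a charge of -0.39 e at the transition state. At the acyl carbon the corresponding pair is C4 with a charge of 0.53 e at the reactant end of the path and C4 with a charge of 0.54 e at the transition state.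

How far each bond has travelled is the remaining question. O2-C4 has made 42% of its change in bond order, and O8-C4 has made 57% of its change in bond order. The two forming and breaking bonds have made 50% of their change in bond order on average. The blind forecast that the transition state would be central holds: the saddle point is central.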